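In `F[C:1]F.COC[CH:9]=[C:8](C)C>>COC[C@@H:9]1[C:1](F)(F)[C:8]1(C)C`, which bonds have to be made, and which have to be broken?

The step drawn here, read from left to right, is an addition of a singlet carbene to an alkene (cyclopropanation).

Two bonds have to be made: C1-C9 and C1-C8. No bond is drawn as broken, and every atom of the two reactants ends up in the product. C9-C8, the double bond of the left side, drops to a single bond.

The left side holds two molecules. One is difluorocarbene, a lone carbon, C1, carrying two fluorine atoms and drawn with two bonds and no formal charge. The other is an open-chain ether with its carbon-carbon double bond between C9 and C8. The two ends of that double bond differ as drawn: a methoxymethyl group and a hydrogen stand on C9, and two methyl groups stand on C8.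

The right side holds one molecule, a cyclopropane whose three ring atoms are C1, C8 and C9. C1, with two bonds on the left, has four on the right. C9 is drawn as a stereocentre, with one configuration given, while C1 and C8 each carry two identical groups.

The level is B3LYP-D3(BJ)/def2-SVP in the gas phase, for geometries and harmonic frequencies too; in this class two molecules become one; both reaction energies are taken between the separate, relaxed molecules of the two sides, the reactant side's energy being taken off the product side's. This step has an electronic reaction energy of -56.4 kcal/mol; with zero-point energy it stands at -52.1 kcal/mol: a correction of +4.3 kcal/mol. The correction is a change in zero-point energy, the energy that every vibration keeps even at absolute zero: one molecule made from two has more vibrations than the two had together. Whatever the class, over 22,029 computed steps in which two molecules become one, the largest with 28 non-hydrogen atoms, around a median of +4.5 kcal/mol, four in five of the corrections lie from +3.4 kcal/mol to +5.6 kcal/mol; so a step of no known class is estimated by its electronic reaction energy plus 4.5 kcal/mol, with 1.1 kcal/mol as the margin. That count is mostly of cycloadditions, though, and a whole class of any kind can lie outside its margin. Within the class, over 134 counted steps, the correction has its median at +4.0 kcal/mol; +3.6 kcal/mol to +4.3 kcal/mol holds four of five; this step's own correction lies at the upper end of that range. To estimate the reaction energy with zero-point energy of a further step of this class, add 4.0 kcal/mol to its electronic reaction energy and allow 0.4 kcal/mol (how far that range reaches from its median); what the margin covers is the correction's spread, not the error of a reaction energy. For this step the count of molecules alone leads to -51.9 kcal/mol, the calculation to -52.1 kcal/mol: a gap of 0.2 kcal/mol, inside the count's margin of 1.1 kcal/mol. The class's rule, worked likewise: -56.4 kcal/mol plus 4.0 kcal/mol gives -52.4 kcal/mol, 0.3 kcal/mol from the computed -52.1 kcal/mol, inside the class's margin of 0.4 kcal/mol; on this step the rule by the count of molecules is the closer of the two.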